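`C[CH2:7][OH:3].Fc1cc(F)cc([C:9](C(F)F)=[O:8])c1`

C7 carries a methyl group, the hydroxyl oxygen O3 with its H3, and H7. C9 is a carbonyl carbon, double-bonded to O8, and it carries a difluoromethyl group and a phenyl ring with two fluorines. As drawn, the step is `C[CH2:7][OH:3].Fc1cc(F)cc([C:9](C(F)F)=[O:8])c1>>C[CH:7]=[O:3].Fc1cc(F)cc([C@H:9](C(F)F)[OH:8])c1`.

The step drawn here, read from left to right, is an uncatalysed transfer of two hydrogens from an alcohol to a carbonyl group.

Which bonds have to change? H7-C7 breaks and H7-C9 forms. O3-H3 breaks and H3-O8 forms. C7-O3 rises to a double bond, and C9-O8 drops to a single bond.

How high should the climb be? The forecaster reasoned that a hydride leaving a neutral carbon for a neutral carbonyl would be costly. The forecaster judged that the fluorinated groups around C9 would make it a much better hydride acceptor than an ordinary ketone. The methyl group on C7 was thought to give only slight help. The forecaster concluded that the barrier would lie below that of an unactivated alcohol and ketone but would still be costly.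

Where should the step end? The forecaster reasoned that turning a primary alcohol into an aldehyde and a ketone into a secondary alcohol would normally be uphill. Conjugation with the ring in the ketone was expected to add to that. The forecaster argued that the fluorines on the carbon next to C9 would destabilise the carbonyl and make this reduction release more energy. The forecaster concluded that these effects would balance with the step ending downhill.

How high is the climb in the calculation? Here the level is ωB97M-V/def2-TZVP//B3LYP-D3(BJ)/def2-SVP in the gas phase, energies are told in electronic energy and a barrier is measured from the separated molecules, save where something else is named. The calculation finds a 26.2 kcal/mol barrier at ωB97M-V/def2-TZVP//B3LYP-D3(BJ)/def2-SVP in the gas phase, in electronic energy, above the separated molecules. The blind forecast of 38.0 kcal/mol for the barrier in electronic energy above the separated molecules at ωB97M-V/def2-TZVP//B3LYP-D3(BJ)/def2-SVP in the gas phase proved 11.8 kcal/mol too high.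

What do other levels make of the same saddle point? On the geometries optimised at B3LYP-D3(BJ)/def2-SVP, the saddle point's and those of the minima on both sides, the barrier in electronic energy above the separated molecules in the gas phase comes to 17.3 kcal/mol at B3LYP-D3(BJ)/def2-SVP, 23.2 kcal/mol at B3LYP-D3(BJ)/def2-TZVP, 25.1 kcal/mol at M06-2X/6-311+G(d,p), 25.5 kcal/mol at ωB97X-D/def2-TZVP and 26.2 kcal/mol at ωB97M-V/def2-TZVP.

Each of these can be set against the level that made the geometries. To begin with, going from B3LYP-D3(BJ)/def2-SVP to B3LYP-D3(BJ)/def2-TZVP//B3LYP-D3(BJ)/def2-SVP, in electronic energy in the gas phase, raises the barrier, counted from the separated molecules, by 5.9 kcal/mol. Next, going from B3LYP-D3(BJ)/def2-SVP to M06-2X/6-311+G(d,p)//B3LYP-D3(BJ)/def2-SVP, in electronic energy in the gas phase, raises the barrier, counted from the separated molecules, by 7.8 kcal/mol. Then, going from B3LYP-D3(BJ)/def2-SVP to ωB97X-D/def2-TZVP//B3LYP-D3(BJ)/def2-SVP, in electronic energy in the gas phase, raises the barrier, counted from the separated molecules, by 8.2 kcal/mol.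

Where does the step lead? The path closes on a -6.2 kcal/mol reaction energy at ωB97M-V/def2-TZVP//B3LYP-D3(BJ)/def2-SVP in the gas phase, in electronic energy, between the minima at the two ends of the path. The same minima yield a -3.1 kcal/mol reaction energy at B3LYP-D3(BJ)/def2-SVP in the gas phase, in electronic energy, between the minima at the two ends of the path. The calculation also holds a -3.9 kcal/mol reaction energy at ωB97M-V/def2-TZVP//B3LYP-D3(BJ)/def2-SVP in the gas phase, in electronic energy, between the separate, relaxed molecules of the two sides. The blind forecast of -2.0 kcal/mol for the reaction energy in electronic energy between the separate, relaxed molecules of the two sides at ωB97M-V/def2-TZVP//B3LYP-D3(BJ)/def2-SVP in the gas phase proved 1.9 kcal/mol too high, which counts as a hit.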